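Notes to self on one step: `CCOC(=O)c1cnn(c1C(F)(F)F)-c1ccc(cc1)-n1cc[c:3]([Cl:7])cc1=O.c1[n-:2]ncc1>>n1ccc[n:2]1-[c:3]1ccn(-c2ccc(cc2)-n2c(C(F)(F)F)c(C(OCC)=O)cn2)c(c1)=O.[Cl-:7]`.

The forecaster pictured C3 as the beta position of a conjugated carbonyl system. It reasoned that attack there would push negative charge through the neighbouring ring carbon into the carbonyl oxygen. The drawing shows an attack by an anionic nucleophile on an aromatic carbon that carries a halogen. The chlorine-bearing ring has six atoms, one of them nitrogen, and it carries a carbonyl group. The aryl group on that nitrogen bears a pyrazole with a trifluoromethyl group and an ester group. C3-N2 forms and C3-Cl7 breaks.

The forecaster thought the ring nitrogen would donate into the ring and make it less electron-poor. It expected the trifluoromethyl and ester groups to withdraw electrons and disperse charge across the molecule. The pyrazolide should be a delocalised anion of moderate basicity. In the gas phase it should be unshielded and strong. The forecaster argued that contacts with ring hydrogens would stabilise the bound partners and offset part of that reactivity. The forecaster concluded that a barrier should remain.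

For the geometry, the forecaster judged chloride a good leaving group. It expected the addition intermediate to be shallow or absent. It expected C3 to pyramidalise at the saddle point and formation of C3-N2 to be the main event. C3-Cl7 should be stretched noticeably beyond its normal length. C3-N2 should remain clearly above its product length.

OrbMol v2 (a neural network potential) yielded both geometries and energies. For the energies, the measure is gas-phase electronic energy, from the two partners' complex. The computation yields a barrier of 19.4 kcal/mol. The blind forecast of 13.0 kcal/mol for the barrier came out 6.4 kcal/mol too low. The reaction as a whole comes out with a reaction energy of -30.9 kcal/mol between the minima at either end, where the products remain together as one complex. The barrier is counted from a single conformer and arrangement of the partners, and a lower one may exist.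

Now the two changing bonds. GFN2-xTB supplied charges and Wiberg bond orders. For the forming bond, the reference is a C3-N2 distance of 1.40 Å in the path's last minimum. Against that sits a bond order of 0.35 for C3-N2 at the saddle, with C3-N2 at 2.01 Å in the transition structure. The guess of 1.95 Å for C3-N2 turned out 0.06 Å too short. The breaking bond has C3-Cl7 at 1.74 Å at the reactant end of the path as its reference. Next to it stand a bond order of 0.92 for C3-Cl7 in the transition structure and a C3-Cl7 distance of 1.77 Å in the transition structure. The guess of 1.90 Å for C3-Cl7 proved 0.13 Å too long. The potential aims to copy ωB97M-V in def2-TZVPD. To agree with DFT on similar steps, the energy of the saddle point was lowered by three tenths of a kcal/mol.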